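Which bonds have to be made, and which go, in `C/[N:2]=[N+:3](\C)[N-:7]C(=O)C(F)(F)F.COC(=O)[CH:1]=[CH2:4]>>COC(=O)[C@H:1]1[N:7](C(=O)C(F)(F)F)[N:3](C)[N:2](C)[CH2:4]1`?

As drawn, from left to right, this step is a 1,3-dipolar cycloaddition of an azimine to an alkene.

N2-C4 forms and N7-C1 forms: these are the two new bonds of the product side. No bond is drawn as broken outright. N2-N3 drops to a single bond, and C4-C1 drops to a single bond.

What is the molecule on the left? It is an open chain of three nitrogens, N2, N3 and N7. N2 carries a methyl group and is joined to N3 by a double bond. N3 carries a second methyl group and the formal positive charge. N7 is joined to N3 by a single bond, carries the formal negative charge and bears a trifluoroacetyl group through its carbonyl carbon.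

What is its partner? It is methyl acrylate, with C1 and C4 as its two alkene carbons. C4 is a methylene end. C1 carries one hydrogen and the methyl ester group.

What stands on the right? There is one neutral molecule, built on a ring of five atoms, three nitrogens and two carbons, in the sequence C1, N7, N3, N2, C4. The formal charges of the azimine are gone, and each ring nitrogen has three single bonds. The ester group and the trifluoroacetyl group stand on neighbouring ring atoms, C1 and N7. C1 is a stereocentre in the product as drawn.

The comparison is of electronic energies in the gas phase; only the level of the energy changes: the geometries are those of B3LYP-D3(BJ)/def2-SVP; a reaction energy is the difference between the separate, relaxed molecules of the two sides. This step's reaction energy is -47.2 kcal/mol at B3LYP-D3(BJ)/def2-SVP and -36.1 kcal/mol at B3LYP-D3(BJ)/def2-TZVP: the reaction energy shifts by +11.1 kcal/mol. Over 232 counted steps of this class, the shift has a median of +10.0 kcal/mol, eight of ten from +8.5 kcal/mol to +11.5 kcal/mol; this step, one of those counted, lies inside that span. On a further step of the class, the estimate of the reaction energy at B3LYP-D3(BJ)/def2-TZVP is the value at B3LYP-D3(BJ)/def2-SVP plus 10.0 kcal/mol, with a margin of 1.5 kcal/mol (how far the span above reaches from its median); the margin is on the shift between the two levels alone, not on how accurate either level is. On this step: -47.2 kcal/mol plus 10.0 kcal/mol gives -37.2 kcal/mol; the value computed at B3LYP-D3(BJ)/def2-TZVP is -36.1 kcal/mol; the difference, 1.1 kcal/mol, is inside the margin. On the same geometries the more reliable ωB97M-V/def2-TZVP gives this step a reaction energy of -47.7 kcal/mol.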